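The reaction as drawn for the fluoro member is `F[C:8]([CH:4]=[CH2:9])=[CH2:6].FC(F)[CH:2]=[O:7]>>FC(F)[C@@H:2]1[CH2:9][CH:4]=[C:8](F)[CH2:6][O:7]1`. In the diene `[CH2:9]=[CH:4][C:8](=[CH2:6])F`, C8 carries the fluorine and is bonded to C4 and to the methylene end C6. The aldehyde `[O:7]=[CH:2]C(F)F` carries a difluoromethyl group on its carbonyl carbon C2. Two bonds form, C9-C2 and C6-O7, and the product `F[C:8]1=[CH:4][CH2:9][C@@H:2](C(F)F)[O:7][CH2:6]1` has a ring of six atoms. C4-C8 rises to a double bond, and C2-O7, C4-C9 and C6-C8 each drop to a single bond.

The bromo member differs in that one group: `[CH2:9]=[CH:4][C:8](=[CH2:6])Br` has bromine on C8, and the aldehyde stays the same. C8 belongs to neither of the two new bonds. The halogen sits next to C6, one end of C6-O7.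

Which halogen should give the lower barrier? The forecaster reasoned that the difluoromethyl group would leave the carbonyl electron-poor, and that the diene would supply the filled orbital. The forecaster argued that fluorine would draw density out of the whole diene through the bonds. Bromine should withdraw much less, and it should leave the diene richer in electrons, with a higher-lying filled orbital. The forecaster concluded that the bromo member would have the lower barrier, and it guessed a size for the gap.

The setting, unless another is named: electronic energy, ωB97M-V/def2-TZVP//B3LYP-D3(BJ)/def2-SVP, the gas phase, with a barrier measured from the separated molecules. The blind forecast that the bromo member would have the lower barrier holds: the barrier in electronic energy above the separated molecules at ωB97M-V/def2-TZVP//B3LYP-D3(BJ)/def2-SVP in the gas phase for the fluoro member, 23.2 kcal/mol, is higher than that for the bromo member, 20.8 kcal/mol. On the size of the gap, the blind forecast of 1.5 kcal/mol for the gap by which the bromo member would lie below the other, both barriers taken in electronic energy above the separated molecules at ωB97M-V/def2-TZVP//B3LYP-D3(BJ)/def2-SVP in the gas phase, came out 0.9 kcal/mol too small, which counts as a hit. In the calculation, the barrier in electronic energy above the separated molecules at ωB97M-V/def2-TZVP//B3LYP-D3(BJ)/def2-SVP in the gas phase of the fluoro member lies 2.4 kcal/mol above that of the bromo member.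

What do the two transition states show? The charges are IAO charges and the bond orders are of Wiberg's kind, in the IAO basis, at B3LYP-D3(BJ)/def2-SVP. In both members the reacting atoms form a ring of six atoms, and the shape is endo. The halogen stands on C8, next to C6. The bond to ask about is C6-O7, then C9-C2. For the fluoro member, C9-C2 is further along than C6-O7 at the transition state of the fluoro member. Set side by side, the two members are about the same in the mean share of their change in bond order that the two forming bonds have made, the charge on C9, the charge on C2, the charge on O7 and the synchronicity, all at the transition state.

Where does each member end? On the product side, the reaction energy in electronic energy between the separate, relaxed molecules of the two sides at ωB97M-V/def2-TZVP//B3LYP-D3(BJ)/def2-SVP in the gas phase for the bromo member, -34.6 kcal/mol, is lower than that for the fluoro member, -32.2 kcal/mol.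

That leaves C6, the atom next to the halogen. At this atom, the charge on C6 at the transition state of the fluoro member, -0.18 e, is more negative than that at the transition state of the bromo member, -0.14 e.

Does the charge on C6 go along with the barrier here?

In this pair the lower barrier in electronic energy above the separated molecules at ωB97M-V/def2-TZVP//B3LYP-D3(BJ)/def2-SVP in the gas phase goes with the less negative charge on C6 at the transition state.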